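Faced with `Br[c:4]1o[cH:9][cH:8][cH:2]1.c1cc(C[CH:6]=[O:5])co1>>Br[C@:4]12O[C@H:9]([CH:8]=[CH:2]1)[C@@H:6](Cc1ccoc1)[O:5]2`, the forecaster thought the furan ring of the left-hand molecule would serve as the four-atom part and the aldehyde carbonyl as the two-atom part.

The step drawn here, read from left to right, is a hetero-Diels-Alder reaction of a diene with a heterodienophile.

Partner A is `Br[c:4]1[cH:2][cH:8][cH:9]o1`, which bears C2, C4, C8 and C9, and partner B is `[O:5]=[CH:6]Cc1ccoc1`, which bears O5 and C6.

Look at the drawing as you would look at any substrate. In partner A the bromine stands on C4, which is bonded to the ring oxygen and to C2; the ring then runs on through C8 and C9 back to that oxygen. In partner B the aldehyde carbon C6 carries the double bond to O5, and a methylene group links C6 to a second furan ring, which has no bond marked for change. Two bonds have to form: C9-C6 and C4-O5. C8-C2 rises to a double bond, C9-C8 and C2-C4 each drop to a single bond, and C6-O5 drops to a single bond. What comes out is `Br[C@@:4]12[CH:2]=[CH:8][C@@H:9](O1)[C@@H:6](Cc1ccoc1)[O:5]2`, with C4 and C9 as bridgeheads, linked by the old ring oxygen, by C2 and C8, and by O5 and C6. The transition state in question is the exo one, with a ring of six reacting atoms.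

The forecaster reasoned that the furan ring would have to give up its stabilization. It thought the aldehyde a simple, unactivated partner, and it judged the pair poorly matched. The forecaster argued that the bromine on C4 would pull electron density from the diene and would do nothing to ease the climb. From these points the forecaster inferred a figure for the barrier.

The forecaster reasoned that C6 would be the electrophilic end and that C9 would be the nucleophilic one. It expected C9-C6 to be the shorter of the two new bonds at the transition state. It expected C4-O5 to trail, slowed by a poorer orbital match and by the bromine on C4. The forecaster assumed the reaction would not run strongly downhill, and it concluded that the transition state would be central.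

Now the calculation. Unless something else is named, barriers are counted from the separated molecules and given in electronic energy with zero-point energy, in the gas phase, at ωB97M-V/def2-TZVP//B3LYP-D3(BJ)/def2-SVP. The saddle point has a single imaginary frequency of 472i cm-1, and the path has a single stage. Of the stretching of the two forming bonds in the imaginary mode, C9-C6 makes up 59%, and of the stretching of the two forming bonds in the imaginary mode, C4-O5 makes up 41%.

Getting both molecules into the shape of the saddle point costs energy. Where does that energy go? The electronic distortion energy of partner B at B3LYP-D3(BJ)/def2-SVP in the gas phase, 22.8 kcal/mol, is smaller than that of partner A, 29.5 kcal/mol. For the balance of the climb, the 29.5 kcal/mol of electronic energy to distort partner A, the 22.8 kcal/mol of electronic energy to distort partner B and the electronic interaction energy of -29.4 kcal/mol between them add up to the barrier of 22.9 kcal/mol in electronic energy above the separated molecules at B3LYP-D3(BJ)/def2-SVP in the gas phase. The calculation gives the step a barrier of 26.4 kcal/mol in electronic energy with zero-point energy above the separated molecules at ωB97M-V/def2-TZVP//B3LYP-D3(BJ)/def2-SVP in the gas phase. The blind forecast of 27.0 kcal/mol for the barrier in electronic energy with zero-point energy above the separated molecules at ωB97M-V/def2-TZVP//B3LYP-D3(BJ)/def2-SVP in the gas phase came out 0.6 kcal/mol too high, which counts as a hit.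

Next comes the geometry, starting with the new carbon-carbon bond. The path ends with a C9-C6 distance of 1.57 Å at the product end of the path, and the optimised saddle point has a C9-C6 distance of 1.82 Å at the transition state. The forecast of 2.05 Å for C9-C6 came out 0.23 Å too long.

The new carbon-oxygen bond comes next. Its path ends with a C4-O5 distance of 1.43 Å at the product end of the path, and the saddle point has a C4-O5 distance of 2.06 Å at the transition state. The forecast of 2.30 Å for C4-O5 came out 0.24 Å too long.

Charge moves between the two molecules as well. By bond order is meant the Wiberg bond order in the IAO basis, by charge the IAO charge, at B3LYP-D3(BJ)/def2-SVP. Partner A has given up 0.30 e of charge at the transition state, and partner B has taken up 0.30 e of charge at the transition state. On the frontier orbitals of the separate molecules, the gap from the HOMO of partner A to the LUMO of partner B at B3LYP-D3(BJ)/def2-SVP, 5.4 eV, is smaller than the gap from the HOMO of partner B to the LUMO of partner A at B3LYP-D3(BJ)/def2-SVP, 6.2 eV.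

How far have the bonds come at the top of the climb? The two new bonds stand at a bond order of 0.63 for C9-C6 at the transition state and a bond order of 0.33 for C4-O5. Around the old ring the calculation has a bond order of 1.63 for C8-C2, a bond order of 1.17 for C9-C8 and a bond order of 1.22 for C2-C4. The carbonyl shows a bond order of 1.33 for C6-O5. C9-C6 has covered 67% of the way to its product bond order, and C4-O5 has covered 36% of the way to its product bond order. The two forming bonds have made 51% of their change in bond order on average. The blind forecast that the transition state would be central holds: the saddle point is central.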